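`CN(C)C(=O)[C:6]1=[CH:3][C@@H:1](C)[C:9](=[O:7])[CH2:2]1`

The bonds at issue, C1-C9 and C2-C9, stand in the reaction as drawn: `CN(C)C(=O)[C:6]1=[CH:3][C@@H:1](C)[C:9](=[O:7])[CH2:2]1>>CN(C)C(=O)[C:6](/[CH:3]=[CH:1]/C)=[CH2:2].[C-:9]#[O+:7]`. As drawn, from left to right, this step is a cheletropic loss of carbon monoxide from a cyclic ketone to a diene. The left side is one molecule, a five-membered cyclic ketone whose ring runs C1, C9, C2, C6, C3 and closes back on C1. C9 is the ketone carbon and carries O7. C1 is a stereocentre as drawn, with a hydrogen and a methyl group on it; C2 is a methylene carbon; C3 carries one hydrogen and is doubly bonded to C6, which carries the dimethylamide group. The right side holds two molecules. C1-C9 and C2-C9 break, and no new bond joins atoms that were apart. C9 and O7 make up the carbon monoxide, formally negative at C9 and positive at O7, with C9-O7 drawn as a triple bond where the ketone has a double one. The other product is an open chain: a methylene end at C2, then C6 with the dimethylamide group, then C3, then C1 with the methyl group. In it C1-C3 rises to a double bond, C6-C2 rises to a double bond, and C3-C6 drops to a single bond. C1-C3 is drawn trans, with C6 and the methyl group on opposite sides, and C1 is a stereocentre no longer. Each reaction energy is taken between the separate, relaxed molecules of the two sides; one set of geometries, optimised at B3LYP-D3(BJ)/def2-SVP, serves both levels; the energies are electronic, in the gas phase. This step's reaction energy reads 22.2 kcal/mol at M06-2X/def2-TZVP and 23.8 kcal/mol at ωB97M-V/def2-TZVP; the shift is +1.6 kcal/mol. Within the class, over 454 counted steps, the same change of level shifts the reaction energy by +1.8 kcal/mol in the median, by +1.0 kcal/mol to +2.6 kcal/mol in eight of ten; this step, one of those counted, lies inside that span. On a further step of the class, the class's rule gives its reaction energy at ωB97M-V/def2-TZVP as the one at M06-2X/def2-TZVP plus 1.8 kcal/mol, usually to within 0.8 kcal/mol, as far as that span reaches from the median; that margin is on the change of level alone. Applied to this step, the rule turns 22.2 kcal/mol into 24.0 kcal/mol (plus 1.8 kcal/mol), where ωB97M-V/def2-TZVP gives 23.8 kcal/mol; the difference, 0.2 kcal/mol, is inside the margin.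

How often such an estimate holds was counted on some computed cases of the class; for further cases it may hold less often.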